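The forecaster thought first of a four-membered ring coming apart into two pieces. Let us put the starting material on the board: `CC[C:1]1(N)[N:9]=[C:7](C)[CH2:2]1`. The ring as drawn has four atoms, C1, C2, C7 and N9. C1 bears the amino group and the ethyl group, C2 is the methylene carbon, C7 bears a methyl group and is doubly bonded to N9. The products are `CC[C:1](N)=[CH2:2]` and `C[C:7]#[N:9]`. Reading one drawing against the other, C2-C7 breaks and C1-N9 breaks. C1-C2 rises to a double bond, and what was the double bond between C7 and N9 is drawn as a triple bond in the nitrile.

Now to the reasoning of somebody who sees only these drawings. The forecaster reasoned that a four-centre fragmentation of this sort would have no tight and symmetric way through. It expected a lopsided geometry with separated charge, where one bond would be largely gone while the other would only be stretched. The forecaster argued that the amino and ethyl groups on C1 could carry positive charge there, and that N9 could pass its extra electrons on into the growing nitrile. It therefore expected the bond from C1 to N9 to be the more stretched of the two. The forecaster pictured the bond from C2 to C7 as having no such help, so that it should be stretched to a smaller degree. On the energy, the forecaster thought that the opening of the small ring and the strength of the new triple bond would pull the saddle point toward the reactant side, while the charge separation and the loss of two single bonds would still cost a good deal. The forecaster concluded that the transition state should be central.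

Let us walk through the calculation, geometry first. At the saddle point the reacting atoms form a ring of four atoms, and the path has a single stage. We start with the carbon-carbon bond of the ring that has to go. The optimised starting structure has a C2-C7 distance of 1.51 Å at the reactant end of the path, and at the top of the path we find a C2-C7 distance of 1.76 Å at the transition state. The forecast of 1.95 Å for C2-C7 came out 0.19 Å too long. Next we look across the ring to the carbon-nitrogen bond. It starts from a C1-N9 distance of 1.52 Å at the reactant end of the path and arrives at a C1-N9 distance of 2.40 Å at the transition state. For this distance, the forecast of 2.20 Å for C1-N9 came out 0.20 Å too short.

Lengths are one way of asking how much of a bond is left; bond orders are another. A word on what we mean by them: the bond orders are of Wiberg's kind, in the IAO basis and the charges are IAO charges, at B3LYP-D3(BJ)/def2-SVP. With that settled, the bond order of C2-C7 at the transition state, 0.61, is larger than that of C1-N9, 0.08. Counted as progress, C2-C7 has made 39% of its change in bond order at the transition state, and C1-N9 has made 92% of its change in bond order. The two bonds that are to rise in order show a C1-C2 bond order of 1.09 and a C7-N9 bond order of 2.21. The charges can be followed atom by atom. N9 goes from a charge of -0.36 e on N9 at the reactant end of the path to a charge of -0.61 e on N9 at the transition state. C1 goes from a charge of 0.25 e on C1 at the reactant end of the path to a charge of 0.36 e on C1 at the transition state. The motion over the top has a single imaginary frequency of 1312i cm-1, and of the stretching of the two breaking bonds in the imaginary mode, C2-C7 makes up 62%.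

How far along the path, then, does this structure stand? Over both bonds, on average the two breaking bonds stand at 65% of their change in bond order at the transition state. As to where the saddle point lies, the blind forecast that the transition state would be central does not hold: this is a late transition state.

That leaves the energies, and we need a convention for them: the level is ωB97M-V/def2-TZVP//B3LYP-D3(BJ)/def2-SVP in the gas phase and the energies are given in electronic energy, unless something else is named; a barrier is counted from the minimum at the reactant end of the path. From end to end the calculation finds a reaction energy of -3.2 kcal/mol in electronic energy between the minima at the two ends of the path at ωB97M-V/def2-TZVP//B3LYP-D3(BJ)/def2-SVP in the gas phase. How high is the climb? With the functional of the geometries themselves we get a barrier of 49.8 kcal/mol in electronic energy above the minimum at the reactant end of the path at B3LYP-D3(BJ)/def2-SVP in the gas phase. A second functional on the same structures yields a barrier of 50.8 kcal/mol in electronic energy above the minimum at the reactant end of the path at M06-2X/def2-TZVP//B3LYP-D3(BJ)/def2-SVP in the gas phase. The third, our reference, has a barrier of 51.7 kcal/mol in electronic energy above the minimum at the reactant end of the path at ωB97M-V/def2-TZVP//B3LYP-D3(BJ)/def2-SVP in the gas phase. The blind forecast of 38.0 kcal/mol for the barrier in electronic energy above the minimum at the reactant end of the path at ωB97M-V/def2-TZVP//B3LYP-D3(BJ)/def2-SVP in the gas phase came out 13.7 kcal/mol too low.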